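In `c1n[cH:1][n:3][n:7][cH:9]1.FC(F)(F)c1cccc(C[C:6]#[CH:5])c1>>FC(F)(F)c1cccc(C[c:6]2[cH:1]nc[cH:9][cH:5]2)c1.[N:7]#[N:3]`, the bonds to be made are C9-C5 and C1-C6, and the bonds to be broken are C9-N7 and N3-C1. What do the structures alone say? The six-membered ring of `c1[cH:9][n:7][n:3][cH:1]n1` holds three nitrogen atoms, and C1 and C9 face each other across it, with N3 and N7 side by side between them. The triple bond of `[CH:5]#[C:6]Cc1cccc(C(F)(F)F)c1` offers C5, which carries a hydrogen, and C6, which carries the methylene link to the benzene ring with its trifluoromethyl group. C5 ends up bonded to C9 and C6 to C1, N3 and N7 depart as `N#N`, and the new ring stands in `FC(F)(F)c1cccc(Cc2cccnc2)c1`.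

What kind of step is this, and does the path stop on the way? The step drawn here, read from left to right, is a Diels-Alder reaction of a triazine or pyridazine with an alkyne in which dinitrogen leaves in the same kinetic step. From the saddle point the path followed at this level leads down to the aromatic ring and dinitrogen and passes the bicyclic adduct's geometry without stopping at a minimum.

Where do the geometries come from? The saddle point and the minima on both sides were optimised at B3LYP-D3(BJ)/def2-SVP, and every other level here is a single point on those geometries. How much does the number for the barrier depend on the level? And how high is the barrier at each one? The convention comes before any number. Unless the sentence names something else, read every energy as electronic energy at B3LYP-D3(BJ)/def2-SVP in the gas phase and every barrier as measured from the separated molecules.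

The shifts come before the barriers. Take a change of basis set: with B3LYP-D3(BJ)/def2-SVP as the reference, B3LYP-D3(BJ)/6-31G(d)//B3LYP-D3(BJ)/def2-SVP gives a barrier, counted from the separated molecules, that is 1.3 kcal/mol lower, in electronic energy in the gas phase. Now a different functional and a different basis set in one move: with B3LYP-D3(BJ)/def2-SVP as the reference, PBE0-D3(BJ)/def2-TZVP//B3LYP-D3(BJ)/def2-SVP moves the barrier, counted from the separated molecules, by no more than 0.5 kcal/mol, in electronic energy in the gas phase: the two values count as about the same. Then that same basis set with yet another functional: with B3LYP-D3(BJ)/def2-SVP as the reference, ωB97M-V/def2-TZVP//B3LYP-D3(BJ)/def2-SVP gives a barrier, counted from the separated molecules, that is 4.1 kcal/mol higher, in electronic energy in the gas phase.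

A shift is a difference, and a careful reader also wants the barriers themselves, in the same order. The geometry's own level has a barrier that comes to 18.5 kcal/mol in electronic energy above the separated molecules at B3LYP-D3(BJ)/def2-SVP in the gas phase. The change of basis set brings a barrier that comes to 17.2 kcal/mol in electronic energy above the separated molecules at B3LYP-D3(BJ)/6-31G(d)//B3LYP-D3(BJ)/def2-SVP in the gas phase. The second functional brings a barrier that comes to 18.0 kcal/mol in electronic energy above the separated molecules at PBE0-D3(BJ)/def2-TZVP//B3LYP-D3(BJ)/def2-SVP in the gas phase. The third brings a barrier that comes to 22.6 kcal/mol in electronic energy above the separated molecules at ωB97M-V/def2-TZVP//B3LYP-D3(BJ)/def2-SVP in the gas phase.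

What separates the two sides of the step as a whole? The geometry's own level has a reaction energy of -99.3 kcal/mol in electronic energy between the separate, relaxed molecules of the two sides at B3LYP-D3(BJ)/def2-SVP in the gas phase, and its companion with the other basis set has a reaction energy of -99.3 kcal/mol in electronic energy between the separate, relaxed molecules of the two sides at B3LYP-D3(BJ)/6-31G(d)//B3LYP-D3(BJ)/def2-SVP in the gas phase. The second functional brings a reaction energy of -98.8 kcal/mol in electronic energy between the separate, relaxed molecules of the two sides at PBE0-D3(BJ)/def2-TZVP//B3LYP-D3(BJ)/def2-SVP in the gas phase, and the third brings a reaction energy of -100.6 kcal/mol in electronic energy between the separate, relaxed molecules of the two sides at ωB97M-V/def2-TZVP//B3LYP-D3(BJ)/def2-SVP in the gas phase.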